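How high is the barrier for `COC(=O)[C:4]1=[CH:2]C[CH:6]=[CH:1]1.FC[CH:7]=[O:8]>>COC(=O)[C:4]1=[CH:1][C@H:6]2C[C@@H:2]1[O:8][C@H:7]2CF`, and how far along the path does its transition state stand?

The forecaster thought the two molecules would be a poor electronic match. Before we follow that thought, let me lay out what the drawing shows, because everything else rests on it.

The step drawn here, read from left to right, is a hetero-Diels-Alder reaction of a diene with a heterodienophile.

Partner A is `COC(=O)[C:4]1=[CH:2]C[CH:6]=[CH:1]1`, which bears C1, C2, C4 and C6, and partner B is `[O:8]=[CH:7]CF`, which bears C7 and O8. Partner A is a ring of five carbons, and the ester group sits on C4. Inside the ring, C2 is double-bonded to C4 and C6 is double-bonded to C1, while a methylene carbon links C2 to C6. So C2 and C6 are the two ends of the diene. In partner B, C7 carries the fluoromethyl group and O8 is the carbonyl oxygen. Two bonds form, C6-C7 and C2-O8, and the methylene carbon ends up as a bridge in the bicyclic product. C7-O8 drops to a single bond, C6-C1 and C4-C2 drop to single bonds, and C1-C4 rises to a double bond. The reacting atoms form a ring of six atoms at the transition state, on an endo path.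

Now back to the forecaster and its reasoning from these structures alone. The forecaster reasoned that the ester group would lower the nucleophilicity of the diene. It thought the aldehyde would be an electron-poor partner too. It also thought the fluoromethyl group would make that carbonyl carbon more electrophilic. In the forecaster's view neither a normal-demand nor an inverse-demand pairing would be clean. The forecaster argued that a carbonyl group with no Lewis acid on its oxygen would face a barrier above that of an all-carbon partner.

The forecaster pictured C7 as the electrophilic site and C6 as the diene end farther from the ester group. It expected C6-C7 to be the shorter bond at the transition state. It reasoned that C2-O8 would be the longer one because oxygen should be the nucleophilic end and C2 should feel the ester group next door. It reasoned that moderate bond formation would put the transition state near the middle of the path.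

Let us now go through the calculation item by item, beginning with the height of the climb. The level is ωB97M-V/def2-TZVP//B3LYP-D3(BJ)/def2-SVP in the gas phase, the energies are given in electronic energy and a barrier is counted from the separated molecules, unless something else is named. Level after level on the same structures (the saddle point and the minima on both sides, from B3LYP-D3(BJ)/def2-SVP), the barrier in electronic energy above the separated molecules in the gas phase reads 12.0 kcal/mol at B3LYP-D3(BJ)/def2-SVP, 11.1 kcal/mol at B3LYP-D3(BJ)/6-31G(d), 16.5 kcal/mol at B3LYP-D3(BJ)/def2-TZVP, 12.5 kcal/mol at M06-2X/6-31G(d) and 15.9 kcal/mol at ωB97M-V/def2-TZVP. The blind forecast of 28.0 kcal/mol for the barrier in electronic energy above the separated molecules at ωB97M-V/def2-TZVP//B3LYP-D3(BJ)/def2-SVP in the gas phase turned out 12.1 kcal/mol too high.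

Over the whole step, the calculation has a -15.0 kcal/mol reaction energy at ωB97M-V/def2-TZVP//B3LYP-D3(BJ)/def2-SVP in the gas phase, in electronic energy, between the separate, relaxed molecules of the two sides.

How is the climb built up? It helps to pull the saddle point apart into its two partners and ask what each one pays. The 21.5 kcal/mol of electronic energy to distort partner A, the 14.5 kcal/mol of electronic energy to distort partner B and the electronic interaction energy of -24.0 kcal/mol between them add up to the barrier of 12.0 kcal/mol in electronic energy above the separated molecules at B3LYP-D3(BJ)/def2-SVP in the gas phase. Of the two distortions, the electronic distortion energy of partner B at B3LYP-D3(BJ)/def2-SVP in the gas phase, 14.5 kcal/mol, is smaller than that of partner A, 21.5 kcal/mol. Between the frontier orbitals of the separate partners, the gap from the HOMO of partner B to the LUMO of partner A at B3LYP-D3(BJ)/def2-SVP, 6.1 eV, is larger than the gap from the HOMO of partner A to the LUMO of partner B at B3LYP-D3(BJ)/def2-SVP, 5.1 eV.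

Next comes the geometry, one bond at a time, starting on the carbon side. The optimised structure has C6-C7 measuring 2.00 Å at the transition state. The forecast of 2.05 Å for C6-C7 turned out 0.05 Å too long, which counts as a hit.

On the oxygen side, the same structure has C2-O8 measuring 2.02 Å. The forecast of 2.45 Å for C2-O8 turned out 0.43 Å too long.

The path ends with C6-C7 measuring 1.57 Å at the product end of the path and C2-O8 measuring 1.46 Å.

That leaves the question you asked about the position of the transition state, and for it we need a way of counting electrons. Charges are IAO charges and bond orders are Wiberg bond orders in the IAO basis, at B3LYP-D3(BJ)/def2-SVP. The saddle point carries a bond order of 0.48 for C6-C7 at the transition state and a bond order of 0.36 for C2-O8. On the charge, partner A has given up 0.24 e of charge at the transition state, and partner B has taken up 0.24 e of charge at the transition state. The path has a single stage. Measured along that path, C6-C7 has made 51% of its change in bond order at the transition state, and C2-O8 has made 40% of its change in bond order. The two forming bonds have made 45% of their change in bond order on average, and the calculation has a synchronicity of 0.88 at the transition state. The blind forecast that the transition state would be central holds: the saddle point is central.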